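`C[C:3]1=[C:6](c2cccc(F)c2)[C@@H:9]2CC[C@H:4]1[C:2]2=[O:7]`

Look at what sits where. The ketone has a methyl group on C3 and a fluorophenyl group on C6, and C3 and C6 are joined by a double bond. C3 is bonded to the bridgehead C4, and C6 is bonded to the other bridgehead C9, so each substituted alkene carbon has a bridgehead right beside it. Each bridgehead carries one hydrogen. Two bridges run between them: a pair of methylene carbons on one side and the single carbonyl carbon C2, with its oxygen O7, on the other. Take away the carbonyl bridge and a six-membered ring of carbons remains. The carbonyl carbon is bonded only to the two bridgeheads and its oxygen.

The step as drawn is `C[C:3]1=[C:6](c2cccc(F)c2)[C@@H:9]2CC[C@H:4]1[C:2]2=[O:7]>>C[C:3]1=[CH:4]CC[CH:9]=[C:6]1c1cccc(F)c1.[C-:2]#[O+:7]`. The step drawn here, read from left to right, is a cheletropic loss of carbon monoxide from a cyclic ketone to a diene.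

Setting the two sides against each other, C9-C2 and C4-C2 break, and C2 leaves with O7 as carbon monoxide. C6-C3 drops to a single bond. C9-C6 rises to a double bond, and so does C3-C4, while C2-O7 rises to a triple bond. The methyl group and the fluorophenyl group stay where they were, on C3 and C6. The larger product keeps the two methylene carbons, and each former bridgehead now carries one hydrogen and a double bond.

What would one expect from these structures alone? The forecaster reasoned that the two bonds to C2 would break in a single stage, over one transition state. It expected the gain of conjugation to help the loss along. It also expected a barrier somewhat lowered by the substituents on the alkene, which should stabilise the developing diene.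

Which bond should stretch first? The forecaster reasoned that stretching C4-C2 would spread electron density over C4, C3 and C6 and leave radical character on C6, where the aryl group should give benzylic stabilisation. Stretching C9-C2 would instead spread the density over C9, C6 and C3, and that should put the aryl group at the central position, where it would help less. The forecaster concluded that C4-C2 would lengthen earlier, with C9-C2 following in the same stage. Last, it judged that two sigma bonds breaking against one pi bond forming would place the transition state roughly midway, so it expected a central one.

Now to the calculation. Energies are given in electronic energy at B3LYP-D3(BJ)/def2-SVP in the gas phase, unless something else is named, and a barrier is counted from the minimum at the reactant end of the path. For the bonds, the bond orders are of Wiberg's kind, in the IAO basis and the charges are IAO charges.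

What to watch on the way up are the two bonds to C2: how long each one is, and how much bond order it keeps. On the climb, at 25% of the stretch of the path in which the bonds change the electronic energy at B3LYP-D3(BJ)/def2-SVP in the gas phase is 26.1 kcal/mol above the minimum at the reactant end of the path, with C9-C2 at 1.76 Å (bond order 0.75), C4-C2 at 1.92 Å (0.65).

How do the two bonds compare further on? C4-C2 is half changed at 42% of the stretch of the path in which the bonds change, and C9-C2 is half changed at 47% of that stretch. As for the sequence, the blind forecast that C4-C2 would change before C9-C2 along the path has the numbers leaning in its favour: they put C4-C2 ahead, though not by enough on every measure for a firm call. The forecast that the path would run in one stage holds: along the path the bonds change in one stage.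

Where on this stretch is the top? The transition state comes at 49% of the stretch of the path in which the bonds change. The blind forecast that the transition state would be central holds: judged by how far the bond changes have come, the transition state is central.

And how high is that top? The climb comes out as a barrier of 36.1 kcal/mol in electronic energy above the minimum at the reactant end of the path at B3LYP-D3(BJ)/def2-SVP in the gas phase. The same climb stands at a barrier of 39.2 kcal/mol in electronic energy above the minimum at the reactant end of the path at ωB97M-V/def2-TZVP//B3LYP-D3(BJ)/def2-SVP in the gas phase. The blind forecast of 31.0 kcal/mol for the barrier in electronic energy above the minimum at the reactant end of the path at B3LYP-D3(BJ)/def2-SVP in the gas phase came out 5.1 kcal/mol too low.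

Past the top, the thing to look at is what remains of the two bonds to C2. Toward the end of the stretch, at 98% of the stretch of the path in which the bonds change the electronic energy at B3LYP-D3(BJ)/def2-SVP in the gas phase is 21.0 kcal/mol above the minimum at the reactant end of the path, with C9-C2 at 2.60 Å (bond order 0.06), C4-C2 at 2.66 Å (0.05). At 98% of that stretch the path is not yet at its end: the energy there lies 11.3 kcal/mol above the minimum at the product end of the path. The step has a reaction energy in electronic energy between the minima at the two ends of the path at B3LYP-D3(BJ)/def2-SVP in the gas phase that comes to 9.7 kcal/mol.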